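Which bonds have to change in `C[C@H:1]1[CH:4]=[C:7](c2ccc(C(F)(F)F)cc2)[CH2:5][C:2](=O)[O:6]1>>C/[CH:1]=[CH:4]/[C:7](c1ccc(C(F)(F)F)cc1)=[CH2:5].O=[C:2]=[O:6]`? C5-C2 and C1-O6 break. O6-C2 rises to a double bond, which gives carbon dioxide. C5-C7 rises to a double bond, C4-C1 rises to a double bond, and C7-C4 drops to a single bond. The drawn ring holds six atoms, five carbons and one oxygen. A methyl group stands on C1, and a phenyl ring carrying the trifluoromethyl group stands on C7.

The step drawn here, read from left to right, is a retro-hetero-Diels-Alder loss of carbon dioxide from a 3,6-dihydro-2-pyranone to a diene.

What would a single figure for this step mean? How high is the saddle point? In which kind of energy is that height quoted? What becomes of the figure when the level changes on the same geometries? And where does the path end?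

Any height needs its terms fixed, so these come now. What follows is electronic energy at ωB97M-V/def2-TZVP on geometries from B3LYP-D3(BJ)/def2-SVP in the gas phase wherever nothing else is named, with each barrier counted from the reactant at its lowest located minimum. On those terms the calculation finds a barrier of 38.3 kcal/mol in electronic energy above the reactant at its lowest located minimum at ωB97M-V/def2-TZVP//B3LYP-D3(BJ)/def2-SVP in the gas phase.

Molecules vibrate, and a sceptic asks what that does to the figure. Zero-point energy is the vibrational energy that a molecule retains even in its lowest vibrational state. With that term counted, the step shows a barrier of 35.9 kcal/mol in electronic energy with zero-point energy above the reactant at its lowest located minimum at ωB97M-V/def2-TZVP//B3LYP-D3(BJ)/def2-SVP in the gas phase. The next kind of energy brings a barrier of 36.1 kcal/mol in enthalpy above the reactant at its lowest located minimum at ωB97M-V/def2-TZVP//B3LYP-D3(BJ)/def2-SVP in the gas phase.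

What does free energy make of the climb? The calculation has a barrier of 36.2 kcal/mol in free energy (harmonic, 1 atm) above the reactant at its lowest located minimum at ωB97M-V/def2-TZVP//B3LYP-D3(BJ)/def2-SVP in the gas phase. How much hangs on the treatment of the low modes? Handling them apart brings a barrier of 35.9 kcal/mol in free energy (low modes after Grimme, 1 atm) above the reactant at its lowest located minimum at ωB97M-V/def2-TZVP//B3LYP-D3(BJ)/def2-SVP in the gas phase. And the standard state? Changing it leaves a barrier of 36.2 kcal/mol in free energy (harmonic, 1 M) above the reactant at its lowest located minimum at ωB97M-V/def2-TZVP//B3LYP-D3(BJ)/def2-SVP in the gas phase. For the low modes handled apart, the change leaves a barrier of 35.9 kcal/mol in free energy (low modes after Grimme, 1 M) above the reactant at its lowest located minimum at ωB97M-V/def2-TZVP//B3LYP-D3(BJ)/def2-SVP in the gas phase.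

Now the level, with the structures held as they are. On the geometries optimised at B3LYP-D3(BJ)/def2-SVP, the saddle point's and those of the minima on both sides, the barrier in electronic energy above the reactant at its lowest located minimum in the gas phase comes to 32.7 kcal/mol at B3LYP-D3(BJ)/def2-SVP, 29.8 kcal/mol at B3LYP-D3(BJ)/def2-TZVP, 42.0 kcal/mol at M06-2X/6-31G(d) and 38.3 kcal/mol at ωB97M-V/def2-TZVP. How large is each departure from the level of the geometries? In electronic energy in the gas phase, the change from B3LYP-D3(BJ)/def2-SVP to B3LYP-D3(BJ)/def2-TZVP//B3LYP-D3(BJ)/def2-SVP lowers the barrier, counted from the reactant at its lowest located minimum, by 3.0 kcal/mol. In electronic energy in the gas phase, the change from B3LYP-D3(BJ)/def2-SVP to M06-2X/6-31G(d)//B3LYP-D3(BJ)/def2-SVP raises the barrier, counted from the reactant at its lowest located minimum, by 9.2 kcal/mol.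

Where does the step lead? The calculation closes the path with a reaction energy of 0.8 kcal/mol in electronic energy between the minima at the two ends of the path at ωB97M-V/def2-TZVP//B3LYP-D3(BJ)/def2-SVP in the gas phase. The level of the geometries has a reaction energy of -0.1 kcal/mol in electronic energy between the minima at the two ends of the path at B3LYP-D3(BJ)/def2-SVP in the gas phase.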